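Start with the ring of atoms in which the bonds change, and with the structures that hold it: `Br[C:7]#[N+:9][O-:4].COB(OC)[C:1]#[CH:2]>>COB(OC)[c:1]1[o:4][n:9][c:7](Br)[cH:2]1`. At the saddle point the reacting atoms C7, N9, O4, C1 and C2 form a ring of five atoms. The step drawn here, read from left to right, is a 1,3-dipolar cycloaddition of a nitrile oxide to an alkyne. What has to be read off before any energy is trusted? On the left, C7 carries the bromine and is joined to N9, which is joined to O4; in the other partner, C1 carries the boron with its two methoxy groups, and C2 carries the hydrogen. On the right, all five atoms stand in one ring, with the bromine still on C7 and the boron still on C1. Two bonds form, C7-C2 and O4-C1.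

The drawn structures give no height. Where do the computed structures come from? The saddle point and the minima on both sides were optimised at B3LYP-D3(BJ)/def2-SVP, and every other level below is a single point on those structures. Two questions stay open: how high is the barrier, and how far does that number differ from one level to another? Unless something else is named, barriers are counted from the separated molecules and given in electronic energy, in the gas phase, at B3LYP-D3(BJ)/def2-SVP.

What is the height at the level of the optimisation? The calculation gives a 3.3 kcal/mol barrier at B3LYP-D3(BJ)/def2-SVP in the gas phase, in electronic energy, above the separated molecules. And what separates the two sides of the step? Here the calculation finds a reaction energy of -85.6 kcal/mol at B3LYP-D3(BJ)/def2-SVP in the gas phase, in electronic energy, between the separate, relaxed molecules of the two sides.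

A sceptic next wants the same structures at another level. Take the level that changes the functional alone and keeps the basis set. For the saddle point it has a 4.2 kcal/mol barrier at PBE0-D3(BJ)/def2-SVP//B3LYP-D3(BJ)/def2-SVP in the gas phase, in electronic energy, above the separated molecules. For the two sides of the step, this single point yields a reaction energy of -93.1 kcal/mol at PBE0-D3(BJ)/def2-SVP//B3LYP-D3(BJ)/def2-SVP in the gas phase, in electronic energy, between the separate, relaxed molecules of the two sides. How large is the shift in the barrier against the level of the optimisation? In electronic energy in the gas phase, the change from B3LYP-D3(BJ)/def2-SVP to PBE0-D3(BJ)/def2-SVP//B3LYP-D3(BJ)/def2-SVP moves the barrier, counted from the separated molecules, by 0.9 kcal/mol: the two values count as about the same.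

One level remains, and its name differs in both functional and basis set. Its single point returns a 10.6 kcal/mol barrier at ωB97X-D/def2-TZVP//B3LYP-D3(BJ)/def2-SVP in the gas phase, in electronic energy, above the separated molecules. The two sides of the step come to a reaction energy of -85.5 kcal/mol at ωB97X-D/def2-TZVP//B3LYP-D3(BJ)/def2-SVP in the gas phase, in electronic energy, between the separate, relaxed molecules of the two sides. And how large is the shift in this barrier? In electronic energy in the gas phase, the change from B3LYP-D3(BJ)/def2-SVP to ωB97X-D/def2-TZVP//B3LYP-D3(BJ)/def2-SVP raises the barrier, counted from the separated molecules, by 7.3 kcal/mol.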